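Take the propyl member, `CCC[C:9]1=[CH:6][C@@H:2](C)[S:8](=O)(=O)[CH2:1]1`, and the cyclobutyl member, `C[C@H:2]1[CH:6]=[C:9](C2CCC2)[CH2:1][S:8]1(=O)=O`, as drawn. Each is a five-membered ring that holds S8 with its two oxygens, and each gives sulfur dioxide and a diene, as in `CCC[C:9]1=[CH:6][C@@H:2](C)[S:8](=O)(=O)[CH2:1]1>>CCC[C:9](/[CH:6]=[CH:2]/C)=[CH2:1].O=[S:8]=O`. S8 is bonded to C1, a bare methylene, and to C2, which carries a methyl group. C2-S8 and C1-S8 both break in this step. One thing differs between the members: the group on C9, a propyl chain in one and a cyclobutyl ring in the other. C9 has no bond to sulfur; it stands next to C1, and C6 links it to C2. Does a group on that atom reach the barrier at all?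

The forecaster reasoned that the varied group stood away from the bonds to sulfur. It reasoned that both groups were saturated hydrocarbons with close electronic character. The forecaster concluded that the two barriers would be nearly identical.

Unless something else is named, an energy here is an electronic energy at ωB97M-V/def2-TZVP on geometries from B3LYP-D3(BJ)/def2-SVP in the gas phase, and a barrier is counted from the reactant at its lowest located minimum. The blind forecast that the two barriers would come out about the same does not hold: the barrier in electronic energy above the reactant at its lowest located minimum at ωB97M-V/def2-TZVP//B3LYP-D3(BJ)/def2-SVP in the gas phase for the cyclobutyl member, 34.5 kcal/mol, is higher than that for the propyl member, 33.3 kcal/mol. As for the size of the gap, the blind forecast of 0.4 kcal/mol for the gap between the two barriers in electronic energy above the reactant at its lowest located minimum at ωB97M-V/def2-TZVP//B3LYP-D3(BJ)/def2-SVP in the gas phase came out 0.8 kcal/mol too small. What, then, is the gap, and in which direction does it run? Counted member against member, the barrier in electronic energy above the reactant at its lowest located minimum at ωB97M-V/def2-TZVP//B3LYP-D3(BJ)/def2-SVP in the gas phase of the propyl member lies 1.2 kcal/mol below that of the cyclobutyl member.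

A gap in barriers still leaves the atoms unexamined. What does each transition state look like? The group stands on C9, next to C1. The bond to ask about now is C1-S8, with C2-S8 on the other side of the sulfur. How long are they? C2-S8 at the transition state of the propyl member, 2.48 Å, is longer than C1-S8, 2.14 Å, and C1-S8 at the transition state of the cyclobutyl member, 2.13 Å, is shorter than C2-S8, 2.48 Å.

Length alone leaves open how far each bond has changed. For that question, the bond orders are of Wiberg's kind, in the IAO basis, at B3LYP-D3(BJ)/def2-SVP. At the transition state of the propyl member, C2-S8 is further along than C1-S8, and at the transition state of the cyclobutyl member, C1-S8 is less advanced than C2-S8. Do the two members part company anywhere in these bonds? Set side by side, the two members are about the same in the C2-S8 distance, the C1-S8 distance, the share of its change in bond order that C2-S8 has made and the share of its change in bond order that C1-S8 has made, all at the transition state.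

Where on the path does the saddle point stand? The transition state is central in both members. And where does the step end? The reaction energy in electronic energy between the separate, relaxed molecules of the two sides at ωB97M-V/def2-TZVP//B3LYP-D3(BJ)/def2-SVP in the gas phase for the cyclobutyl member, 18.8 kcal/mol, and that for the propyl member, 19.2 kcal/mol, are about the same.

One question remains: what does the pair show at the geometry's own level? The barrier in electronic energy above the reactant at its lowest located minimum at B3LYP-D3(BJ)/def2-SVP in the gas phase for the cyclobutyl member, 19.7 kcal/mol, and that for the propyl member, 19.5 kcal/mol, are about the same.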